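`C[C@@H:5]([CH2:9][CH:1]=[CH2:6])[C:7](Cl)=[CH2:3]`

Note to self on this one. C5 carries a methyl group and a hydrogen, and C7 next to it carries the chlorine and is double-bonded to the methylene end C3. On the other side of C5 sits C9, a methylene joined to the vinyl group made of C1 and C6. The reaction as drawn is `C[C@@H:5]([CH2:9][CH:1]=[CH2:6])[C:7](Cl)=[CH2:3]>>C/[CH:5]=[C:7](/Cl)[CH2:3][CH2:6][CH:1]=[CH2:9]`. C6-C3 forms and C9-C5 breaks. As drawn, C6-C1 drops to a single bond, C7-C3 drops to a single bond, C1-C9 rises to a double bond and C5-C7 rises to a double bond. The step drawn here, read from left to right, is a Cope rearrangement. At the transition state the reacting atoms form a ring of six atoms, in the boat shape.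

The forecaster judged that the boat shape would cost extra energy through repulsion between C1 and C7. The forecaster argued that the chlorine on C7 should stabilise the transition structure and lower the barrier. It reasoned that the methyl on C5 would weaken the breaking bond and help too. The forecaster concluded that these two groups would pull the barrier below that of the bare boat. The forecaster reasoned that moving the methyl from a saturated carbon onto an alkene carbon would raise the substitution of the double bond. It argued that the trans arrangement across the new double bond would add no penalty. The forecaster expected a downhill step from these two points.

Now the calculation. Energies are given in electronic energy at ωB97M-V/def2-TZVP//B3LYP-D3(BJ)/def2-SVP in the gas phase and a barrier is counted from the reactant at its lowest located minimum, unless something else is named. For this step the calculation gives a 44.4 kcal/mol barrier above the reactant at its lowest located minimum, in electronic energy at ωB97M-V/def2-TZVP//B3LYP-D3(BJ)/def2-SVP in the gas phase. Concerning the barrier, the blind forecast of 38.0 kcal/mol for the barrier in electronic energy above the reactant at its lowest located minimum at ωB97M-V/def2-TZVP//B3LYP-D3(BJ)/def2-SVP in the gas phase turned out 6.4 kcal/mol too low.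

Next, the kinds of energy, one at a time. One rung along, the calculation has a 43.3 kcal/mol barrier above the reactant at its lowest located minimum, in electronic energy with zero-point energy at ωB97M-V/def2-TZVP//B3LYP-D3(BJ)/def2-SVP in the gas phase. The rung after that holds a 42.8 kcal/mol barrier above the reactant at its lowest located minimum, in enthalpy at ωB97M-V/def2-TZVP//B3LYP-D3(BJ)/def2-SVP in the gas phase. The enthalpy of activation is the enthalpy difference between the saddle point and the reactant, which puts zero-point and thermal terms on top of the electronic energy. Then comes a 44.6 kcal/mol barrier above the reactant at its lowest located minimum, in free energy (harmonic, 1 atm) at ωB97M-V/def2-TZVP//B3LYP-D3(BJ)/def2-SVP in the gas phase. The treatment of the low modes brings in a 44.1 kcal/mol barrier above the reactant at its lowest located minimum, in free energy (low modes after Grimme, 1 atm) at ωB97M-V/def2-TZVP//B3LYP-D3(BJ)/def2-SVP in the gas phase. The standard state is the last switch, with a 44.6 kcal/mol barrier above the reactant at its lowest located minimum, in free energy (harmonic, 1 M) at ωB97M-V/def2-TZVP//B3LYP-D3(BJ)/def2-SVP in the gas phase. Its partner is a 44.1 kcal/mol barrier above the reactant at its lowest located minimum, in free energy (low modes after Grimme, 1 M) at ωB97M-V/def2-TZVP//B3LYP-D3(BJ)/def2-SVP in the gas phase.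

Now the methods, side by side. On the geometries optimised at B3LYP-D3(BJ)/def2-SVP, the saddle point's and those of the minima on both sides, the barrier in electronic energy above the reactant at its lowest located minimum in the gas phase comes to 38.1 kcal/mol at B3LYP-D3(BJ)/def2-SVP, 37.3 kcal/mol at B3LYP-D3(BJ)/def2-TZVP, 45.4 kcal/mol at ωB97X-D/def2-SVP and 44.4 kcal/mol at ωB97M-V/def2-TZVP. Taking the basis first, with B3LYP-D3(BJ)/def2-SVP as the reference, B3LYP-D3(BJ)/def2-TZVP//B3LYP-D3(BJ)/def2-SVP moves the barrier, counted from the reactant at its lowest located minimum, by no more than 0.8 kcal/mol, in electronic energy in the gas phase: the two values count as about the same. Taking the functional next, with B3LYP-D3(BJ)/def2-SVP as the reference, ωB97X-D/def2-SVP//B3LYP-D3(BJ)/def2-SVP gives a barrier, counted from the reactant at its lowest located minimum, that is 7.3 kcal/mol higher, in electronic energy in the gas phase.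

Solvent goes last. The barrier, counted from the reactant at its lowest located minimum, moves by 0.6 kcal/mol on the way from the gas phase into a conductor-like polarizable continuum model of acetonitrile, at B3LYP-D3(BJ)/def2-SVP, in electronic energy: the two values count as about the same. Then on to toluene, where the barrier, counted from the reactant at its lowest located minimum, moves by 0.3 kcal/mol on the way from the gas phase into a conductor-like polarizable continuum model of toluene, at B3LYP-D3(BJ)/def2-SVP, in electronic energy: the two values count as about the same. With the second model, the barrier, counted from the reactant at its lowest located minimum, moves by 0.6 kcal/mol on the way from the gas phase into the SMD (solvation model based on density) continuum model of toluene, at B3LYP-D3(BJ)/def2-SVP, in electronic energy: the two values count as about the same.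

Now where the step leads. The path ends with a reaction energy of -1.0 kcal/mol between the minima at the two ends of the path, in electronic energy at ωB97M-V/def2-TZVP//B3LYP-D3(BJ)/def2-SVP in the gas phase. A second value is a reaction energy of -1.9 kcal/mol between the minima at the two ends of the path, in electronic energy at B3LYP-D3(BJ)/def2-SVP in the gas phase. The calculation also has a reaction energy of -0.1 kcal/mol between the reactant and the product, each at its lowest located minimum, in electronic energy at ωB97M-V/def2-TZVP//B3LYP-D3(BJ)/def2-SVP in the gas phase. The blind forecast of -4.0 kcal/mol for the reaction energy in electronic energy between the reactant and the product, each at its lowest located minimum at ωB97M-V/def2-TZVP//B3LYP-D3(BJ)/def2-SVP in the gas phase turned out 3.9 kcal/mol too low.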